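`N#Cc1cccc([C@@H:2]([F:8])[CH2:7][SiH3:1])c1>>N#Cc1cccc([CH:2]=[CH2:7])c1.[F:8][SiH3:1]`

`c1ccc([C@H:2]([F:8])[CH2:7][SiH3:1])nc1>>[F:8][SiH3:1].c1ccc([CH:2]=[CH2:7])nc1`

Read from left to right, both reactions drawn here are of one class: each is a four-centre beta-elimination of a 2-substituted ethylsilane.

Handedness aside, the single change between the two structures is the ring group on C2. The 3-cyanophenyl member carries a benzene ring with a cyano group; the 2-pyridyl member carries a pyridine ring. Everything else is drawn alike, except that C2 has opposite handedness in the two reactants, which does not affect the barriers. In each reactant, C2 bears F8, one hydrogen and the ring group, while C7 is a methylene carbon bonded to C2 and to the silyl silicon Si1. In both reactions, Si1-F8 forms, and Si1-C7 and C2-F8 break. C7-C2 rises to a double bond. The changed group is attached directly to C2, an atom that loses its bond to F8. In the 3-cyanophenyl member, the cyano group stands at the meta position of the ring, two ring bonds away from the ring carbon attached to C2. In the 2-pyridyl member, the ring nitrogen is bonded directly to that ring carbon. Each reaction gives two molecules. One is fluorosilane, in which Si1 keeps its three hydrogens and holds F8. The other has C2 and C7 as a vinyl group on the ring: a cyano-substituted styrene from the 3-cyanophenyl member and a vinylpyridine from the 2-pyridyl member.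

At 1.0 kcal/mol or less a gap counts as too close to call; all barriers here are electronic energies in the gas phase; one set of geometries, from B3LYP-D3(BJ)/def2-SVP, serves both levels; for either member a barrier is the height above the reactant at its lowest located minimum. The barriers at B3LYP-D3(BJ)/def2-SVP are 33.1 kcal/mol for the 3-cyanophenyl member and 34.8 kcal/mol for the 2-pyridyl member: the two lie 1.7 kcal/mol apart, and the 3-cyanophenyl member has the lower barrier. At ωB97M-V/def2-TZVP, the 3-cyanophenyl member has a barrier of 31.8 kcal/mol and the 2-pyridyl member one of 32.9 kcal/mol, a gap of 1.1 kcal/mol with the 3-cyanophenyl member as the lower. The change from B3LYP-D3(BJ)/def2-SVP to ωB97M-V/def2-TZVP moves the 3-cyanophenyl member's barrier by -1.3 kcal/mol and the 2-pyridyl member's by -1.9 kcal/mol; with its sign, as the 2-pyridyl member's barrier less the 3-cyanophenyl member's, the gap reads +1.7 kcal/mol and then +1.1 kcal/mol: a move of 0.6 kcal/mol. For the 174 pairs counted in this class, which 131 reactions make up, the same change of level moves a barrier by 1.8 kcal/mol in the median and a pair's gap by 0.9 kcal/mol, sizes without sign; eight of ten gaps move by 2.3 kcal/mol or less; where the gap is called at B3LYP-D3(BJ)/def2-SVP, in 141 pairs, the order holds at ωB97M-V/def2-TZVP in 119, turns in 1 and is too close to call in 21; this pair is among those counted. With a further pair of the class in view, the gap at B3LYP-D3(BJ)/def2-SVP stands for the gap at ωB97M-V/def2-TZVP, give or take 2.3 kcal/mol in eight cases of ten; against a gap's 0.9 kcal/mol, a barrier's own median move is 1.8 kcal/mol: twice as much or more; these numbers are on the change of level alone, not on how true either level is. This pair's own move of the gap, 0.6 kcal/mol, lies within the 2.3 kcal/mol of eight in ten; and the order stands: the lower barrier is the 3-cyanophenyl member's at B3LYP-D3(BJ)/def2-SVP and at ωB97M-V/def2-TZVP.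

How often such an estimate holds was counted on some computed cases of the class; for further cases it may hold less often.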